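Groups on the reacting atoms come first, read straight off the drawing of the step: `C[N+:5]([B-:6](F)(F)[CH2:3][CH:8]=[CH2:4])=[C:2](C)C>>C[N:5]([B:6](F)F)[C:2](C)(C)[CH2:4][CH:8]=[CH2:3]`. The step drawn here, read from left to right, is a transfer of the allyl group from boron to the imine carbon within the adduct of an allylborane with an imine, over a ring of six, giving an aminoborane. On the left, C2 carries two methyl groups and a double bond to N5, and N5 also bears a methyl group and the positive formal charge. B6, bonded to N5, bears the negative formal charge, two fluorines and the allyl group. In that group, C3 is the methylene end on boron, C8 is the inner carbon with one hydrogen, and C4 is the terminal methylene, double-bonded to C8. Now the changes: C4-C2 forms and C3-B6 breaks. C8-C3 rises to a double bond, C4-C8 drops to a single bond, and N5-C2 drops to a single bond. On the right, neither N5 nor B6 carries a formal charge, and B6 has three neighbours: two fluorines and N5. C2 has four single bonds, to its two methyl groups, N5 and C4. The allyl group hangs from C2 through C4, with C3 as its terminal methylene. No structure was relaxed in a solvent model: each such model acts on the gas-phase geometries as they are; one level serves throughout, B3LYP-D3(BJ)/def2-SVP, and the energies are electronic; a barrier is counted from the reactant at its lowest located minimum. In the gas phase this step's barrier is 11.4 kcal/mol; in a conductor-like polarizable continuum model of toluene it is 13.1 kcal/mol; that makes a shift of +1.7 kcal/mol. With 81 steps of this class counted, this change of medium moves the barrier by +1.2 kcal/mol in the median; +0.5 kcal/mol to +1.8 kcal/mol covers eight of ten steps; this step is one of the counted; it lies within that span. Turning to a further step of this class, add 1.2 kcal/mol to the value in the gas phase, and the result estimates that step's barrier in the conductor-like model of toluene; that estimate has a margin of 0.7 kcal/mol, the farthest that the span runs from its median; the margin takes up the spread of the shift: how near a continuum model comes to a real solvent is another matter; at 0.7 kcal/mol the margin is over half of the median's 1.2 kcal/mol: the rule says which way the barrier shifts rather than how far. This step's barrier by the rule is 11.4 kcal/mol plus 1.2 kcal/mol, which is 12.6 kcal/mol; the calculation in the conductor-like model of toluene gives 13.1 kcal/mol; the gap, 0.5 kcal/mol, lies inside the margin; without the 1.2 kcal/mol of the rule the gap is 1.7 kcal/mol.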